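`[H]/N=N\[CH:3]=[CH2:4].O[CH2:9][CH3:5]`

Six atoms make up the ring at the saddle point: C3, C4, H5, C5, C9 and H9. As a synthetic chemist I start by asking what each of them is in the drawn molecules. In `[CH3:5][CH2:9]O`, C9 is the carbon that carries the oxygen and C5 is the methyl carbon next to it. In `[H]/N=N\[CH:3]=[CH2:4]`, C3 is the vinyl carbon bound to nitrogen and C4 is the methylene end. Nothing else is drawn in the reaction: there is no catalyst and no third reagent, just two molecules trading two hydrogens.

On the alcohol side, C9-H9 breaks and C5-H5 breaks, while C9-C5 rises to a double bond. That side ends as the enol `[CH2:5]=[CH:9]O`, and the oxygen stays on C9. On the other side, H9-C3 forms and H5-C4 forms, while C3-C4 drops to a single bond. That side ends as `[H]/N=N\CC`, and the nitrogen-nitrogen double bond is drawn the same on both sides.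

The saddle point and the minima on both sides were optimised at B3LYP-D3(BJ)/def2-SVP, in the gas phase. How high is this step at the level of those geometries? What is the energy balance between the two sides? And how far do both numbers differ at the other levels, each of them a single point on those same geometries?

Barriers are counted from the separated molecules; unless something else is named they are given in electronic energy, in the gas phase, at B3LYP-D3(BJ)/def2-SVP. The calculation puts the step at a 39.2 kcal/mol barrier in electronic energy above the separated molecules at B3LYP-D3(BJ)/def2-SVP in the gas phase. Beside it stands a -3.7 kcal/mol reaction energy in electronic energy between the separate, relaxed molecules of the two sides at B3LYP-D3(BJ)/def2-SVP in the gas phase.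

The next level keeps the basis set and leaves out the dispersion term. It gives a 44.8 kcal/mol barrier in electronic energy above the separated molecules at B3LYP/def2-SVP//B3LYP-D3(BJ)/def2-SVP in the gas phase, along with a -3.6 kcal/mol reaction energy in electronic energy between the separate, relaxed molecules of the two sides at B3LYP/def2-SVP//B3LYP-D3(BJ)/def2-SVP in the gas phase. At B3LYP-D3(BJ)/def2-SVP, in electronic energy, the D3(BJ) dispersion term lowers the barrier, counted from the separated molecules, by 5.6 kcal/mol.

The remaining two levels share one basis set, a different one from that of the geometries, and each has its own functional. The first of them comes to a 49.2 kcal/mol barrier in electronic energy above the separated molecules at M06-2X/def2-TZVP//B3LYP-D3(BJ)/def2-SVP in the gas phase, along with a -3.7 kcal/mol reaction energy in electronic energy between the separate, relaxed molecules of the two sides at M06-2X/def2-TZVP//B3LYP-D3(BJ)/def2-SVP in the gas phase. In electronic energy in the gas phase, the change from B3LYP-D3(BJ)/def2-SVP to M06-2X/def2-TZVP//B3LYP-D3(BJ)/def2-SVP raises the barrier, counted from the separated molecules, by 10.0 kcal/mol.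

The second comes to a 50.2 kcal/mol barrier in electronic energy above the separated molecules at ωB97M-V/def2-TZVP//B3LYP-D3(BJ)/def2-SVP in the gas phase, along with a -4.1 kcal/mol reaction energy in electronic energy between the separate, relaxed molecules of the two sides at ωB97M-V/def2-TZVP//B3LYP-D3(BJ)/def2-SVP in the gas phase. In electronic energy in the gas phase, the change from B3LYP-D3(BJ)/def2-SVP to ωB97M-V/def2-TZVP//B3LYP-D3(BJ)/def2-SVP raises the barrier, counted from the separated molecules, by 11.0 kcal/mol.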